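How far have the two carbon-nitrogen bonds of this ring stretched by the time it reaches the top of its path? Let us put the step on the board: `CO[C:6]1=[CH:8][C@H:9](c2ccccc2)[N:2]=[N:5][CH2:1]1>>CO[C:6](/[CH:8]=[CH:9]/c1ccccc1)=[CH2:1].[N:2]#[N:5]`. As drawn, from left to right, this step is a retro-Diels-Alder loss of dinitrogen from a 3,6-dihydropyridazine to a diene.

We begin with what the drawing tells us. The reactant is a six-membered ring. Walking round it, we pass C1, N5, N2, C9, C8 and C6, and then return to C1. N5 and N2 share one double bond, and C6 and C8 share the other. Two bonds break, C9-N2 and C1-N5, and these are the links that tie the nitrogen pair to the carbon chain. The rest is a reshuffling of bonds: C8-C6 drops to a single bond, C9-C8 and C6-C1 each rise to a double bond, and N5-N2 ends as the triple bond of dinitrogen.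

The two breaking bonds have different surroundings. C9 carries a phenyl group and one hydrogen, C1 is a methylene end, and the methoxy group sits on C6, next door to C1. That leaves us with some open questions. Does the path pass through an intermediate? Do the two bonds reach the same length at the saddle point? Where between reactant and products does that saddle point lie?

The path has a single stage. We start from the optimised ring, with C9-N2 at 1.51 Å at the reactant end of the path and C1-N5 at 1.50 Å. The climb ends in a structure with lengths of 1.93 Å for C9-N2 and 1.72 Å for C1-N5 at the transition state.

How far has each bond come in terms of bond order? We need one convention here: the charges are IAO charges and the bond orders are of Wiberg's kind, in the IAO basis, at B3LYP-D3(BJ)/def2-SVP. C9-N2 stands at 44% of its change in bond order at the transition state, and C1-N5 stands at 28% of its change in bond order. The two breaking bonds have made 36% of their change in bond order on average.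

What about the bonds of the new chain and the departing nitrogen pair? The same structure carries C9-C8 with a bond order of 1.25, C6-C1 with a bond order of 1.17 and N5-N2 with a bond order of 2.32. We also note a synchronicity of 0.78 at the transition state. Where does that place the saddle point on the path? The transition state is early.

Now for the height of the climb. Unless the sentence names something else, read every energy as electronic energy at ωB97M-V/def2-TZVP on geometries from B3LYP-D3(BJ)/def2-SVP in the gas phase and every barrier as measured from the minimum at the reactant end of the path. How much does the number depend on the functional and the basis set? Level after level on the same structures (the saddle point and the minima on both sides, from B3LYP-D3(BJ)/def2-SVP), the barrier in electronic energy above the minimum at the reactant end of the path in the gas phase reads 8.3 kcal/mol at B3LYP-D3(BJ)/def2-SVP, 6.4 kcal/mol at B3LYP-D3(BJ)/def2-TZVP, 10.7 kcal/mol at PBE0-D3(BJ)/def2-TZVP, 12.7 kcal/mol at ωB97X-D/def2-TZVP and 12.9 kcal/mol at ωB97M-V/def2-TZVP.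

And where does the step end? The path closes with a reaction energy of -36.4 kcal/mol between the minima at the two ends of the path, in electronic energy at ωB97M-V/def2-TZVP//B3LYP-D3(BJ)/def2-SVP in the gas phase.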